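The forecaster could see the drawn structures and the two bonds that change, and it could see no number from the calculation. The step as drawn is `n1(CCCCOc2ccc(-c3[nH]nnn3)cc2)[n:8]cc([nH]c1=O)=O.[CH3:6][Cl:5]>>c1c([nH]c(n([n+:8]1[CH3:6])CCCCOc1ccc(cc1)-c1nnn[nH]1)=O)=O.[Cl-:5]`. The substrate carries a six-membered ring with two carbonyl groups and two adjacent ring nitrogens. One of these, N8, bears no substituent. The other bears a butyl chain, which runs through an ether oxygen to a benzene ring with a tetrazole on it. In the products N8 bears the methyl group and a positive charge, and chloride stands alone as the anion. N8-C6 forms and C6-Cl5 breaks. As drawn, the step is a displacement of halide from an alkyl halide by a pyridine-type nitrogen.

The forecaster reasoned that two neutral partners must here become a cation and an anion. It argued that only the growing attraction between the ring cation and the chloride would pay for that separation. The forecaster expected this cost to show in the barrier. It judged N8 a poor nucleophile because the two carbonyl groups would pull electron density out of the ring. The forecaster thought the neighbouring ring nitrogen should reduce the basicity of N8 further. It concluded that the barrier should sit above those of simple amines and pyridine-type nitrogens. The forecaster reasoned that the ion pair of the products would lie well uphill, so the transition state should look like that pair. C6-Cl5 should be stretched well beyond its normal length, since chloride should carry the negative charge. The forming N8-C6 bond should be fairly short, but it should stay clearly longer than a finished bond to a cationic nitrogen.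

What did the calculation make of this step?

The neural network potential OrbMol v2 produced both energies and geometries. The zero is the complex of both partners, with gas-phase electronic energy, where nothing else is named. For the climb to the saddle point, the calculation arrives at a barrier of 50.3 kcal/mol. The blind forecast of 41.0 kcal/mol for the barrier lies 9.3 kcal/mol under the calculated value. A single starting conformer stands behind the barrier.

Next comes the geometry of the two changing bonds. GFN2-xTB gave both the charges and the Wiberg bond orders. The two bonds show an N8-C6 bond order of 0.62 in the transition state and a C6-Cl5 bond order of 0.28.

Take the carbon-chlorine bond next. The chloromethane has a C6-Cl5 length of 1.79 Å at the path's reactant end, and the saddle point has a C6-Cl5 length of 2.46 Å at the saddle point. The guess of 2.42 Å for C6-Cl5 is 0.04 Å shorter than the calculated value.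

That leaves the new bond to nitrogen. The methylated ring has an N8-C6 distance of 1.47 Å at the end of the path, and the saddle point has an N8-C6 distance of 1.75 Å in the transition structure. The guess of 1.93 Å for N8-C6 is 0.18 Å longer than the calculated value. The potential approximates ωB97M-V with def2-TZVPD.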